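`O=C1CC[N+:9](=[CH2:8])[N-:2]1.COC[C:1]#[CH:4]>>COC[C:1]1=[CH:4][N:2]2C(=O)CC[N:9]2[CH2:8]1`

`O=C1CC[N+:9](=[CH2:8])[N-:2]1.FC(F)(F)[C:1]#[CH:4]>>O=C1CC[N:9]2[CH2:8][C:1](C(F)(F)F)=[CH:4][N:2]12`

The two reactions shown share their class: either one, taken from left to right as drawn, is a 1,3-dipolar cycloaddition of an azomethine imine to an alkyne.

The same five-membered ring stands on the left-hand side of both reactions: two nitrogens side by side, a carbonyl carbon bonded to N2, which carries the negative charge, and a methylene end, C8, double-bonded to N9, which carries the positive charge. Beside it stands a terminal alkyne, with C4 bearing the hydrogen and C1 bearing the substituent. In the methoxymethyl member that substituent is the methoxymethyl group, in the trifluoromethyl member the trifluoromethyl group. The right-hand side of each reaction is one neutral molecule with two five-membered rings that share N2 and N9. Two bonds form, C8-C1 and N2-C4, and the new ring runs N2, C4, C1, C8, N9. C8-N9 drops to a single bond. C1-C4, a triple bond on the left-hand side, is a double bond on the right-hand side, and the formal charges on N2 and N9 are gone. The one group that changes between the members sits directly on C1, an atom whose bonds change, on both sides: on the alkyne carbon at the start, on a ring carbon of the new double bond at the end.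

Lower means more negative or less positive, and a lower member is named only where the two differ by more than 1.0 kcal/mol; either member's reaction energy is a difference between the separate, relaxed molecules of the two sides: right-hand side less left-hand side; neither the kind of energy nor the medium changes: each number is an electronic reaction energy in the gas phase; structures are not part of the comparison: reactants and products are those optimised at B3LYP-D3(BJ)/def2-SVP for both levels.

The reaction energies at B3LYP-D3(BJ)/def2-SVP are -63.1 kcal/mol (the methoxymethyl member) and -68.7 kcal/mol (the trifluoromethyl member); the trifluoromethyl member's reaction energy is the lower of the two, by 5.6 kcal/mol.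

For the reaction energy at ωB97M-V/def2-TZVP the calculation returns -60.6 kcal/mol for the methoxymethyl member and -66.4 kcal/mol for the trifluoromethyl member; the two differ by 5.8 kcal/mol, with the trifluoromethyl member the lower.

Subtracting the methoxymethyl member's reaction energy from the trifluoromethyl member's gives the energy of a formal exchange: the trifluoromethyl member's reaction forwards, the methoxymethyl member's backwards.

The methoxymethyl member's reaction energy shifts by +2.5 kcal/mol between B3LYP-D3(BJ)/def2-SVP and ωB97M-V/def2-TZVP; the trifluoromethyl member's shifts by +2.3 kcal/mol; the difference reads -5.6 kcal/mol at B3LYP-D3(BJ)/def2-SVP and -5.8 kcal/mol at ωB97M-V/def2-TZVP and so changes by 0.2 kcal/mol.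

For 263 counted pairs from 257 reactions of the class, a reaction energy shifts by 1.8 kcal/mol in the median, a difference by 0.5 kcal/mol (sizes only); eight in ten differences change by 0.9 kcal/mol at most; of 197 pairs with a lower member at B3LYP-D3(BJ)/def2-SVP, that member is still the lower at ωB97M-V/def2-TZVP in 190, the other one in none, and the call is too close in 7; this pair was itself counted for the class.

If a pair is a new one of this class, the difference at B3LYP-D3(BJ)/def2-SVP is kept as the estimate at ωB97M-V/def2-TZVP, with 0.9 kcal/mol either way covering eight cases out of ten; in 190 of the 197 ranked pairs the lower member stays the same; one reaction energy alone shifts by 1.8 kcal/mol in the median, at least double the 0.5 kcal/mol of a difference; what is measured is the change of level, not the error of either level.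

For this pair the rule is off by 0.2 kcal/mol, a miss within the 0.9 kcal/mol that covers eight pairs in ten; at B3LYP-D3(BJ)/def2-SVP as at ωB97M-V/def2-TZVP, the lower reaction energy belongs to the trifluoromethyl member.

How often such an estimate holds was counted on some computed cases of the class; for further cases it may hold less often.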